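Let us begin with what the forecaster could see: the structures, the bonds that change, the level, the medium and the question asked. It saw no number of the calculation. Here is the step on the board: `O=[C:7]1[CH2:4][C@:3](C2CCCC2)(C(F)(F)F)[O:1]1>>O=[C:7]=[O:1].FC(F)(F)[C:3](C1CCCC1)=[CH2:4]`. The step drawn here, read from left to right, is a loss of carbon dioxide from a beta-lactone ([2+2] cycloreversion to an alkene).

Let us read the drawing together. The reactant holds a four-membered ring. Going round it we meet O1, the carbonyl carbon C7, the methylene carbon C4 and the ring carbon C3, and C3 closes back onto O1. C3 carries a cyclopentyl group and a trifluoromethyl group. To the right of the arrow stand carbon dioxide and an alkene. C4-C7 breaks and C3-O1 breaks, while C4-C3 rises to a double bond and O1-C7 rises to a double bond. C7 leaves with both of its oxygens as carbon dioxide. C3 keeps both of its groups in the alkene, with C4 as the methylene end.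

We turn to the forecaster's reasoning. It reasoned that the cyclopentyl group should stabilise a developing positive charge at C3 as C3-O1 stretches. That should lower the barrier. The forecaster expected the trifluoromethyl group to pull electron density from C3 and counteract that stabilisation. The forecaster judged that the two effects would roughly offset. The forecaster argued that the opening of the ring and the very stable carbon dioxide product would hold the barrier down. At the transition state the forecaster expected a considerable stretch in C3-O1 and a slight one in C4-C7. It reasoned that the trifluoromethyl group would delay charge buildup and keep the geometry from running far toward product. The forecaster pictured a central transition state with the alkene only partly formed.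

With that on the board we open the calculation. Unless something else is named, an energy here is an electronic energy at ωB97M-V/def2-TZVP on geometries from B3LYP-D3(BJ)/def2-SVP in the gas phase, and a barrier is counted from the reactant at its lowest located minimum. The calculation gives a barrier in electronic energy above the reactant at its lowest located minimum at ωB97M-V/def2-TZVP//B3LYP-D3(BJ)/def2-SVP in the gas phase that comes to 44.6 kcal/mol. The blind forecast of 38.0 kcal/mol for the barrier in electronic energy above the reactant at its lowest located minimum at ωB97M-V/def2-TZVP//B3LYP-D3(BJ)/def2-SVP in the gas phase lies 6.6 kcal/mol under the calculated value. For the whole step we note a reaction energy in electronic energy between the separate, relaxed molecules of the two sides at ωB97M-V/def2-TZVP//B3LYP-D3(BJ)/def2-SVP in the gas phase that comes to -7.4 kcal/mol. The saddle point itself has a single imaginary frequency of 816i cm-1, and the path runs in one stage.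

Now we take the two bonds that break, one at a time. The carbon-carbon edge of the ring has C4-C7 measuring 1.53 Å at the reactant end of the path, and then C4-C7 measuring 1.81 Å at the transition state. The forecast of 1.72 Å for C4-C7 is 0.09 Å shorter than the calculated value and counts as a hit. On the oxygen side we have C3-O1 measuring 1.46 Å at the reactant end of the path, and then C3-O1 measuring 2.14 Å at the transition state. The forecast of 2.02 Å for C3-O1 is 0.12 Å shorter than the calculated value and counts as a hit. We look next at the motion across the saddle point. Of the stretching of the two breaking bonds in the imaginary mode, C4-C7 makes up 73%.

Next we read the same bonds by order. By bond order is meant the Wiberg bond order in the IAO basis, by charge the IAO charge, at B3LYP-D3(BJ)/def2-SVP. How far have they come? We read a bond order of 0.54 for C4-C7 at the transition state and a bond order of 0.19 for C3-O1. Beside them stand a bond order of 1.27 for C4-C3 and a bond order of 1.48 for O1-C7. C4-C7 has made 43% of its change in bond order, and C3-O1 has made 78% of its change in bond order. On average the two breaking bonds stand at 61% of their change in bond order. C3-O1 is further along than C4-C7 at the transition state. The blind forecast that the transition state would be central does not hold: this is a late transition state.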